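`COc1ccc([C:1]2=[CH:4][CH2:5][S:6](=O)(=O)[C@H:3]2C)cc1`

The para-methoxyphenyl group sits on C1, a ring carbon drawn with a double bond to C4. Next to C1 stands C3, which carries a methyl group and one hydrogen and is a stereocentre. C3 is joined to S6, the sulfur with its two oxygens. On the other side of the sulfur lies C5, a plain methylene carbon with two hydrogens, and C5 connects back to C4, which has one hydrogen. Those five atoms, C1, C4, C5, S6 and C3, make up a five-membered ring.

The reaction as drawn is `COc1ccc([C:1]2=[CH:4][CH2:5][S:6](=O)(=O)[C@H:3]2C)cc1>>COc1ccc(/[C:1]([CH:4]=[CH2:5])=[CH:3]/C)cc1.O=[S:6]=O`. Reading across the arrow, the sulfur leaves with both of its oxygens as sulfur dioxide, `O=[S:6]=O`, and what remains is the open carbon chain of `[CH2:5]=[CH:4]/[C:1](=[CH:3]\C)c1ccc(OC)cc1`. C5-S6 breaks. C3-S6 breaks. Those are the two bonds that have to go, and no new connection appears between any pair of atoms. The carbon skeleton stays in one piece, a chain of four carbons running C5, C4, C1, C3, and no hydrogen changes place.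

What changes along that chain is the position of the double bonds. C4-C1 drops to a single bond, C5-C4 rises to a double bond, and C1-C3 rises to a double bond. The product is a diene with a methylene end at C5. C3 is no longer a stereocentre, and the product as drawn has the benzene ring and the methyl group on opposite sides of C1-C3. The benzene ring, its methoxy group and the methyl group stay as they are on both sides of the arrow.

What does it cost to get the sulfur out of this ring?

No structure was relaxed in a solvent: each number there rests on single points at the gas-phase geometries and is set against the gas phase; energies are electronic, at B3LYP-D3(BJ)/def2-SVP, the barrier counted from the minimum at the reactant end of the path; 0.5 kcal/mol or less counts as about the same. In the calculation, the loss of sulfur dioxide from this ring has a barrier of 23.1 kcal/mol in the gas phase. In acetonitrile the conductor-like model raises the barrier by 1.0 kcal/mol and SMD raises it by 1.1 kcal/mol. In toluene the conductor-like model raises the barrier by 0.7 kcal/mol and SMD raises it by 0.6 kcal/mol. Between the two solvents in the conductor-like model the barrier differs by 0.3 kcal/mol, which counts as about the same. The charges are IAO charges. The labelled atoms are the five ring atoms as drawn, C1, C3, C4, C5 and S6, where C5-S6 and C3-S6 break, C5-C4 and C1-C3 each rise to a double bond, and C4-C1 drops to a single bond. The labelled atoms bear 0.64 e less charge, whatever its sign, at the transition state than at the reactant end of the path. In every 100 steps computed alike whose labelled atoms bear over 0.10 e less charge, signs aside, at the transition state, acetonitrile in the conductor-like model lowers the barrier in 31, raises it in 33 and leaves it about the same in 36: this step belongs to the 33 with the higher barrier; in SMD acetonitrile raises this step's barrier. On the same geometries the more reliable ωB97M-V/def2-TZVP gives this step a gas-phase barrier of 37.6 kcal/mol.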